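`FC(F)(F)c1ccc([C:8]#[CH:4])cc1.C[B:9](C)[Cl:7]`

The bonds to be made are C8-B9 and C4-Cl7, and the bond to be broken is B9-Cl7, in the reaction `FC(F)(F)c1ccc([C:8]#[CH:4])cc1.C[B:9](C)[Cl:7]>>C[B:9](C)/[C:8](c1ccc(C(F)(F)F)cc1)=[CH:4]\[Cl:7]`. As drawn, from left to right, this step is a haloboration of an alkyne, boron and the halogen adding to one side over four centres.

One partner, `[CH:4]#[C:8]c1ccc(C(F)(F)F)cc1`, is a terminal alkyne attached to a benzene ring. Its triple bond joins C4 and C8: C4 carries a single hydrogen, and C8 is attached directly to the ring. The ring carries a trifluoromethyl group para to C8. The other partner, `C[B:9](C)[Cl:7]`, is chlorodimethylborane, in which B9 has three neighbours: two methyl groups and Cl7. The four reacting atoms thus come as two bonded pairs, C4 with C8 in the alkyne and B9 with Cl7 in the borane. The product, `C[B:9](C)/[C:8](=[CH:4]\[Cl:7])c1ccc(C(F)(F)F)cc1`, is an alkenyl borane in which C8-C4 is drawn as a double bond. C8 now bears B9 beside the ring, and C4 bears Cl7 beside its hydrogen. B9 has three carbon neighbours in the product, the two methyl groups and C8, and Cl7 is bonded to C4 alone. As drawn, B9 and Cl7 stand cis to each other across the new double bond.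

Electronic energies in the gas phase, barriers from the separated molecules; both levels on geometries from B3LYP-D3(BJ)/def2-SVP. Between B3LYP-D3(BJ)/def2-SVP and B3LYP-D3(BJ)/def2-TZVP this step's barrier moves by +3.0 kcal/mol: from 19.4 kcal/mol to 22.4 kcal/mol. The 87 steps of its class computed alike show +4.1 kcal/mol in the median for that change, eight of ten between +2.8 kcal/mol and +5.2 kcal/mol: this step lies inside that span. The B3LYP-D3(BJ)/def2-TZVP barrier of a next step computed alike is estimated from its B3LYP-D3(BJ)/def2-SVP barrier by adding the class's median, and 1.3 kcal/mol is the allowance: in eight of ten cases or more a counted step stayed within the allowance. With nothing added this step's barriers at B3LYP-D3(BJ)/def2-SVP and at B3LYP-D3(BJ)/def2-TZVP lie 3.0 kcal/mol apart; after the median is added the sum, 23.5 kcal/mol, stands 1.1 kcal/mol away, within the allowance. This step is one of the 87 steps counted.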